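`CC(=O)c1ccc([C:7](=O)[O:6]/[CH:1]=[N:3]/C)cc1`

What stands at the reacting atoms on the left? The carbonyl carbon C7 is bonded to a benzene ring and to O6, and O6 links it to C1. C1 is doubly bonded to N3, and a methyl group sits on N3. The ring also bears an acetyl group, para to C7.

The step as drawn is `CC(=O)c1ccc([C:7](=O)[O:6]/[CH:1]=[N:3]/C)cc1>>CC(=O)c1ccc([C:7](=O)[N:3](C)[CH:1]=[O:6])cc1`.

The step drawn here, read from left to right, is a Mumm rearrangement.

What is each molecule? The reactant, `C/[N:3]=[CH:1]/[O:6][C:7](=O)c1ccc(C(C)=O)cc1`, is an aroyl group on oxygen: its carbonyl carbon C7 reaches N3 only through the open chain of O6 and C1, and C7 and N3 share no bond. The product, `CC(=O)c1ccc([C:7](=O)[N:3](C)[CH:1]=[O:6])cc1`, is an imide, a nitrogen with two carbonyl groups on it: N3 bears the aroyl group of C7, the formyl group made up of C1 and O6, and its methyl group.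

Which bonds are new and which are gone? N3-C7 forms, and O6-C7 breaks. The aroyl group is bonded to oxygen on the left and to nitrogen on the right.

What do the drawings show between C1 and its two heteroatoms? C1-O6 is single on the left and double on the right. C1-N3 is double on the left and single on the right. O6 ends as the carbonyl oxygen of the formyl group, bonded to C1 alone, and N3 carries three single bonds.

A single level serves throughout, B3LYP-D3(BJ)/def2-SVP in the gas phase, for geometries and harmonic frequencies too; in this class one molecule becomes another; each reaction energy is the difference between the reactant and the product, each at its lowest located minimum: what the product side has, less what the reactant side has; each species counts as an ideal gas at 1 atm, 298.15 K. This step's reaction energy is -19.4 kcal/mol in electronic energy and -17.9 kcal/mol in free energy: a correction of +1.5 kcal/mol. The number of molecules stays the same, so translation and nearly all rotation carry over: the entropy term alone comes to +0.8 kcal/mol; zero-point energy and thermal enthalpy make up the other +0.7 kcal/mol of the correction. Over 14,077 computed steps of every class in which one molecule becomes another (up to 26 non-hydrogen atoms), the median correction is 0.0 kcal/mol, four in five from -1.7 kcal/mol to +2.8 kcal/mol; for a step whose class is not counted, that gives: the electronic reaction energy as it stands, margin 2.8 kcal/mol. The 147 steps counted for this class have their median correction at +1.7 kcal/mol, and four in five of the corrections lie between +1.0 kcal/mol and +2.3 kcal/mol; this step's own correction lies inside that range. With the class known, add 1.7 kcal/mol to a further step's electronic reaction energy to get the one in free energy, with a margin of 0.7 kcal/mol, as far as that range reaches from the median; both margins are on the correction between the two kinds of energy, neither on the level's own error. On this step the coarser rule adds nothing: -19.4 kcal/mol against -17.9 kcal/mol computed, 1.5 kcal/mol apart, inside the coarser rule's margin of 2.8 kcal/mol. By the class's median, -19.4 kcal/mol plus 1.7 kcal/mol, the estimate for this step is -17.7 kcal/mol: a gap of 0.2 kcal/mol to the computed -17.9 kcal/mol, inside the class's margin of 0.7 kcal/mol; of the two the class's rule lands nearer.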